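Student: How high is the barrier when `NOC=O` adds to `C/C=C\C`, and what does the saddle point look like?

Tutor: Let me begin with somebody who saw only the drawn structures and had to guess. The forecaster reasoned that a single bond adding to a double bond through four centres should be costly. It reasoned that the orbital arrangement would be poorly suited to a smooth exchange of bonds. On the barrier it therefore expected a high value. The forecaster thought that the formyl carbon would be attacked by the alkene, and that the oxygen would depart with support from the neighbouring nitrogen. The forecaster pictured the old carbon-oxygen bond as stretched a good deal at the saddle point, and it expected the new carbon-oxygen contact to be a little longer still. The forecaster judged that the positive character on the alkene carbon would be offset by the methyl groups. On the position of the transition state, it expected something neither reactant-like nor product-like.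

Now the structures themselves. The whole reaction is `C/[CH:6]=[CH:8]\C.N[O:9][CH:4]=O>>C[C@H:6]([CH:4]=O)[C@@H:8](C)[O:9]N`. In the reactants, C4 is bonded to O9, and C6 and C8 share the double bond of the butene. In the product, `C[C@H:6]([CH:4]=O)[C@@H:8](C)[O:9]N`, C4 sits on C6 and O9 sits on C8. C6-C4 forms, C8-O9 forms, and C4-O9 breaks. The four reacting atoms make a ring of four at the transition state.

What do the distances in that ring look like? The calculation gives C6-C4 at 1.81 Å and C8-O9 at 2.18 Å and C4-O9 at 1.63 Å at the transition state. Setting the two carbon-oxygen distances side by side, C4-O9 at the transition state, 1.63 Å, is shorter than C8-O9, 2.18 Å.

To speak about how far each bond has changed I need a convention: bond orders are Wiberg bond orders in the IAO basis and charges are IAO charges, at B3LYP-D3(BJ)/def2-SVP on the data set's geometries. With that in hand, the calculation gives a C6-C4 bond order of 0.59 at the transition state, a C8-O9 bond order of 0.23 and a C4-O9 bond order of 0.64. The former double bond shows a C8-C6 bond order of 1.27. As shares of each bond's change: C6-C4 has made 60% of its change in bond order, and C8-O9 has made 25% of its change in bond order. For the bond that breaks, C4-O9 has made 44% of its change in bond order. Comparing the two new bonds, at the transition state, C8-O9 is less advanced than C6-C4. On the average, the three forming and breaking bonds have made 43% of their change in bond order on average at the transition state. The calculation also gives a synchronicity of 0.79 at the transition state. The charges in the ring include a charge of 0.32 e on C4 at the transition state and a charge of -0.37 e on O9.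

Now your question about the height. For the energies, the level is B3LYP-D3/TZVP in the gas phase and the energies are given in electronic energy, unless something else is named; a barrier is counted from the separate reactants, each as the data set optimised it on its own. The energies are the RGD1 data set's own, at B3LYP-D3/TZVP; the set assigned the saddle point to this reaction with a trained classifier and reports no path followed from it at a DFT level; bond orders and charges are ours, at B3LYP-D3(BJ)/def2-SVP on the data set's geometries. The calculation gives a barrier of 42.9 kcal/mol in electronic energy at B3LYP-D3/TZVP in the gas phase (above the separate reactants, each as the data set optimised it on its own). For the balance of the two sides it gives a reaction energy of -4.9 kcal/mol in electronic energy at B3LYP-D3/TZVP in the gas phase (between the molecules of the two sides, each as the data set optimised it on its own). For the way back it gives a reverse barrier of 47.8 kcal/mol in electronic energy at B3LYP-D3/TZVP in the gas phase (above the product as the data set optimised it on its own).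

That leaves the guesses, one by one. On the barrier: the blind forecast of 52.0 kcal/mol for the barrier in electronic energy at B3LYP-D3/TZVP in the gas phase (above the separate reactants, each as the data set optimised it on its own) came out 9.1 kcal/mol too high. On the new carbon-oxygen distance: the blind forecast of 2.05 Å for C8-O9 at the transition state came out 0.13 Å too short, which counts as a hit. On the breaking bond: the forecast of 1.95 Å for C4-O9 came out 0.32 Å too long. On the position of the saddle point: the blind forecast that the transition state would be central holds: this is a central transition state.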